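Which bonds have to be made and broken in `[CH:6]#[N+:4][CH2-:9].COC(OC)[C:3]#[C:1]C>>COC(OC)[C:3]1=[C:1](C)[CH2:9][N:4]=[CH:6]1`? You make two, C6-C3 and C9-C1, and you break none. As drawn, from left to right, this step is a 1,3-dipolar cycloaddition of a nitrile ylide to an alkyne.

What does each molecule bring? The nitrile ylide `[CH:6]#[N+:4][CH2-:9]` is a chain of three heavy atoms. C6, at one end, bears one hydrogen and is joined to N4 by a triple bond. N4, in the middle, carries the formal positive charge. C9, at the other end, is a methylene end with the formal negative charge, and a single bond joins it to N4.

Now the alkyne, `COC(OC)[C:3]#[C:1]C`. Its triple bond lies between C3 and C1, and neither of these carbons bears a hydrogen. What sits on them? C3 bears a dimethoxymethyl group, a carbon with one hydrogen and two methoxy groups. C1 bears a methyl group.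

Which end of the ylide meets which alkyne carbon? The labels tell you: C6 bonds to C3, the carbon with the dimethoxymethyl group, and C9 bonds to C1, the carbon with the methyl group. C3-C1 drops to a double bond.

What is new in the product, `COC(OC)[C:3]1=[C:1](C)[CH2:9][N:4]=[CH:6]1`? You now have a five-membered ring of C3, C1, C9, N4 and C6, with one double bond between C3 and C1 and another between N4 and C6. It carries no formal charges. C9 is now a ring methylene between C1 and N4, and C6 keeps its one hydrogen.

The geometries come from B3LYP-D3(BJ)/def2-SVP; the barriers, electronic energies in the gas phase, count from the separated molecules. From B3LYP-D3(BJ)/def2-SVP to ωB97M-V/def2-TZVP this step's barrier goes from 6.7 kcal/mol to 9.1 kcal/mol: by +2.4 kcal/mol. Its class, 50 steps computed alike, has a median of +2.9 kcal/mol for that change, with eight of ten from +2.4 kcal/mol to +4.6 kcal/mol: this step lies at the lower edge of that span. Add the class's median to a barrier at B3LYP-D3(BJ)/def2-SVP: in eight of ten or more of these steps the sum lay within 1.7 kcal/mol of the barrier at ωB97M-V/def2-TZVP; on a next step of the class allow for as much. This step's own sum, 9.6 kcal/mol, misses its barrier at ωB97M-V/def2-TZVP by 0.5 kcal/mol: within the allowance; without the median added the miss is 2.4 kcal/mol; this step is itself among the 50 steps counted.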